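The cyclopropyl member: `Br[C:4]([CH:6]=[CH2:2])=[CH2:8].C1CC1[CH:5]=[O:9]>>Br[C:4]1=[CH:6][CH2:2][O:9][C@@H:5](C2CC2)[CH2:8]1`

The isopropyl member: `Br[C:4]([CH:6]=[CH2:2])=[CH2:8].CC(C)[CH:5]=[O:9]>>CC(C)[C@H:5]1[CH2:8][C:4](Br)=[CH:6][CH2:2][O:9]1`

The two reactions drawn here belong to one class: read from left to right, each is a hetero-Diels-Alder reaction of a diene with a heterodienophile.

The single change between the two drawings is the group on C5: a cyclopropyl ring in the cyclopropyl member, an isopropyl group in the isopropyl member. The diene is the same in both reactions, a bromobutadiene whose four chain carbons run C2, C6, C4, C8, with double bonds C6-C2 and C8-C4 and the bromine on the inner carbon C4. The heterodienophile is an aldehyde in each case: C5 is doubly bonded to O9 and carries one hydrogen beside the varied group. Two new bonds form, C8-C5 and C2-O9, and no bond breaks outright. C6-C2, C8-C4 and C5-O9 each drop to a single bond, and C4-C6 rises to a double bond. The varied group therefore stands directly on a reacting atom, the carbon at which C8-C5 forms, while none of the bonds inside the group changes. Each product is a six-membered ring of O9, C2, C6, C4, C8 and C5, a dihydropyran with one ring oxygen. Its bromine remains on C4, and C5 is now a ring carbon bearing hydrogen and the varied group.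

For either member a barrier is the height above the separated molecules; the energies in both media rest on the geometries optimised in the gas phase; all barriers here are electronic energies from one level, B3LYP-D3(BJ)/def2-SVP; at 1.0 kcal/mol or less a gap counts as too close to call.

In the gas phase one finds a barrier of 22.3 kcal/mol for the cyclopropyl member and of 19.5 kcal/mol for the isopropyl member: the two lie 2.8 kcal/mol apart, and the isopropyl member has the lower barrier.

For the cyclopropyl member the barrier in a conductor-like polarizable continuum model of toluene is 22.9 kcal/mol, for the isopropyl member it is 20.5 kcal/mol; the gap is 2.4 kcal/mol, and the lower barrier is the isopropyl member's.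

Between the gas phase and the conductor-like model of toluene the two barriers move by +0.6 kcal/mol (the cyclopropyl member) and +1.0 kcal/mol (the isopropyl member); taken as the isopropyl member's barrier less the cyclopropyl member's, the gap is -2.8 kcal/mol in the gas phase and -2.4 kcal/mol in the conductor-like model of toluene, a move of 0.4 kcal/mol.

Across 507 counted pairs of 515 reactions in this class, barriers move by 0.5 kcal/mol in the median, gaps by 0.3 kcal/mol, each taken without its sign; in eight of ten pairs the gap moves by 0.7 kcal/mol at most; where the gap is called in the gas phase, in 355 pairs, the order holds in the conductor-like model of toluene in 337, turns in none and is too close to call in 18; this pair is one of those counted.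

For a further pair of this class, the gap in the gas phase stands for the gap in the conductor-like model of toluene, give or take 0.7 kcal/mol in eight cases of ten; the barriers themselves move somewhat further: 0.5 kcal/mol in the median against 0.3 kcal/mol, less than twice as far; these numbers leave aside how near the continuum model comes to the truth.

For this pair the gap's move is 0.4 kcal/mol: within the 0.7 kcal/mol that covers eight cases of ten; the isopropyl member has the lower barrier in the gas phase and in the conductor-like model of toluene alike: the order holds.

How often such an estimate holds was counted on some computed cases of the class; for further cases it may hold less often.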